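Start with what is drawn. In `[H]/[N:8]=[N:3]/[C:9](N)([NH:6]C)[NH:4]C` the carbon C9 carries four nitrogen substituents: a free amino group, the methylamino nitrogen N6 with its hydrogen H6, a second methylamino nitrogen N4, and N3, the inner nitrogen of a diazene unit whose outer nitrogen N8 bears a hydrogen of its own. In the product `C/[N:6]=[C:9](\N)[N:3]([NH2:8])[NH:4]C` the carbon keeps the free amino group, N6 and N3. The methylamino nitrogen N4 now sits on N3, and the former H6 sits on N8.

The bookkeeping can be read straight from the two drawings. N4-C9 breaks and N3-N4 forms, which amounts to a shift of the methylamino group from carbon to the neighbouring nitrogen. N6-H6 breaks and N8-H6 forms, which moves the hydrogen from the amine end to the outer diazene nitrogen. C9-N6 rises to a double bond, and N3-N8 drops to a single bond. At the transition state the reacting atoms form a ring of six atoms.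

What would one expect from the structures alone? The forecaster reasoned that the shift of the methylamino group and the hydrogen transfer are events of different character. It reasoned that the lone pairs on N6 and on the free amino nitrogen would push electron density toward C9 as the bond to N4 loosens, and that N3 and N8 would take up negative charge. The forecaster thought that N8 would then be basic enough to collect the hydrogen from N6 afterward. The cleavage at C9 was therefore expected to come ahead of the hydrogen transfer, and the path was expected to run in two stages. The forecaster pictured the transition state as central, judged on the migration of N4. The forecaster judged such a shift to be costly in itself, but it reasoned that the nitrogens on C9 would soften the cleavage, so it expected a barrier on the affordable side.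

Now the path itself, followed from the reactant end. Two conventions are needed: charges are IAO charges and bond orders are Wiberg bond orders in the IAO basis, and barriers are counted from the minimum at the reactant end of the path; unless something else is named they are given in electronic energy, in the gas phase, at B3LYP-D3(BJ)/def2-SVP.

The place to look on the way up is the hydrogen H6 between its two nitrogens, with the bond from C9 to the migrating nitrogen beside it: at 26% of the stretch of the path in which the bonds change the electronic energy at B3LYP-D3(BJ)/def2-SVP in the gas phase is 37.7 kcal/mol above the minimum at the reactant end of the path, with N8-H6 at 1.41 Å (bond order 0.30), N3-N4 at 2.09 Å (0.23), N6-H6 at 1.20 Å (0.59), N4-C9 at 1.67 Å (0.68).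

How do the two bonds to hydrogen behave relative to each other? The calculation finds that along the path N6-H6 and N8-H6 change together. On the sequence of cleavage and hydrogen transfer, the blind forecast that N4-C9 would change before N8-H6 along the path stays open: the calculation does not settle it.

Where is the top? In the computed profile the transition state comes at 37% of the stretch of the path in which the bonds change. The blind forecast that the transition state would be central holds: judged by how far the bond changes have come, the transition state is central.

Past the top, the thing to watch is the methylamino nitrogen on its way between C9 and N3: at 74% of the stretch of the path in which the bonds change the electronic energy at B3LYP-D3(BJ)/def2-SVP in the gas phase is 33.3 kcal/mol above the minimum at the reactant end of the path, with N8-H6 at 1.03 Å (bond order 0.84), N3-N4 at 1.81 Å (0.71), N6-H6 at 1.99 Å (0.06), N4-C9 at 2.10 Å (0.09). Regarding the shape of the profile, the blind forecast that the path would run in two stages does not hold: the path runs in one stage.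

That leaves the height of the climb. The path has a barrier in electronic energy above the minimum at the reactant end of the path at B3LYP-D3(BJ)/def2-SVP in the gas phase that comes to 48.5 kcal/mol. A single-point energy on the same geometries yields a barrier in electronic energy above the minimum at the reactant end of the path at ωB97M-V/def2-TZVP//B3LYP-D3(BJ)/def2-SVP in the gas phase that comes to 57.6 kcal/mol. For the height, the blind forecast of 32.0 kcal/mol for the barrier in electronic energy above the minimum at the reactant end of the path at B3LYP-D3(BJ)/def2-SVP in the gas phase was 16.5 kcal/mol too low.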